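`C[Si](C)(C)[N:3]=[N+:1]=[N-:8].CC(=O)[C:5]#[CH:9]`

Look for N3-C5 and N8-C9, the bonds to be made, and for any bond to be broken, in this drawing: `C[Si](C)(C)[N:3]=[N+:1]=[N-:8].CC(=O)[C:5]#[CH:9]>>CC(=O)[c:5]1[n:3]([Si](C)(C)C)[n:1][n:8][cH:9]1`. As drawn, from left to right, this step is a 1,3-dipolar cycloaddition of an azide to an alkyne. The left side holds two molecules. One is trimethylsilyl azide, a chain of three nitrogens, N3, N1 and N8, drawn with a formal plus charge on the middle atom N1 and a formal minus charge on the end atom N8. A silicon atom with three methyl groups is attached to N3. The other molecule is a small alkyne with C5 and C9 as its two triple-bonded carbons. C5 carries an acetyl group, and C9, the terminal carbon, carries one hydrogen. The right side holds one molecule, with a five-membered triazole ring of N3, N1, N8, C9 and C5. N3-C5 forms between the silylated nitrogen and the acetyl-bearing carbon, and N8-C9 forms between the end nitrogen and the carbon with the hydrogen. The drawing marks no bond as broken between any two atoms. C5-C9, a triple bond on the left, is a ring bond on the right, and N1-N8, a double bond on the left, is a ring bond as well. The formal charges of the azide are gone from the product. One set of geometries, optimised at B3LYP-D3(BJ)/def2-SVP, serves both levels; a reaction energy is the difference between the separate, relaxed molecules of the two sides; the energies are electronic, in the gas phase. For this step the calculation gives a reaction energy of -70.4 kcal/mol at M06-2X/def2-TZVP and of -73.5 kcal/mol at ωB97M-V/def2-TZVP; the shift is -3.1 kcal/mol. Within the class, over 427 counted steps, the shift has a median of -3.5 kcal/mol, eight of ten from -4.5 kcal/mol to -3.1 kcal/mol; this step, one of those counted, lies at the upper end of that span. As to a further step of the class, the class's rule gives that step's reaction energy at ωB97M-V/def2-TZVP as the one at M06-2X/def2-TZVP less 3.5 kcal/mol, usually to within 1.0 kcal/mol (how far that span reaches from its median); the margin is on the shift between the two levels alone, not on how accurate either level is. Worked on this step, -70.4 kcal/mol less 3.5 kcal/mol makes -73.9 kcal/mol; the value computed at ωB97M-V/def2-TZVP is -73.5 kcal/mol, 0.4 kcal/mol away, inside the margin.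

How often such an estimate holds was counted on some computed cases of the class; for further cases it may hold less often.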